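The forecaster pictured a hydridic hydrogen on boron and a protic hydrogen on nitrogen. The drawn reaction is `C[Si](C)(C)C[N@@H+:8](C)[BH3-:1].[CH2:3]=[O:4]>>C[Si](C)(C)C[N:8](C)[BH2:1].[CH3:3][OH:4]`. The step drawn here, read from left to right, is a transfer of two hydrogens from an amine borane to a carbonyl group. Partner A is `[BH3-:1][N@H+:8](C)C[Si](C)(C)C`, which bears B1, H1, N8 and H8, and partner B is `[CH2:3]=[O:4]`, which bears C3 and O4.

Which bonds are at stake? In the drawing H1 stands on B1, H8 stands on N8, and B1 is joined to N8. The nitrogen also carries a methyl group and a trimethylsilylmethyl group. On the right of the arrow the former H1 stands on C3 and the former H8 on O4. The B1-H1 and H8-N8 bonds break, and the H1-C3 and H8-O4 bonds form.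

How high should the climb be? The forecaster reasoned that the groups on N8 would push electron density through the dative bond onto boron. That push should make H1 more hydridic and lower the cost of its departure. Formaldehyde was expected to be an open and strongly electrophilic acceptor. Against these aids, a cyclic arrangement with two hydrogens in flight should cost entropy. The forecaster weighed these points and named a figure for the barrier above the encounter complex.

What should the saddle point look like? The B1-H1 bond should be stretched beyond its normal length and still unbroken. The forming H1-C3 bond should still be long. The forecaster concluded that the structure would stand roughly midway along the path and called it central.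

Now the height. Unless something else is named, barriers are counted from the complex of the two partners and given in free energy (low modes after Grimme, 1 M), in the gas phase, at ωB97M-V/def2-TZVP//B3LYP-D3(BJ)/def2-SVP. In the calculation, the barrier in free energy (low modes after Grimme, 1 M) above the complex of the two partners in the gas phase, always with the saddle point and the minima on both sides as optimised at B3LYP-D3(BJ)/def2-SVP, comes to 6.3 kcal/mol at B3LYP-D3(BJ)/def2-SVP, 10.7 kcal/mol at M06-2X/6-31G(d), 10.1 kcal/mol at ωB97X-D/6-311+G(d,p), 10.4 kcal/mol at ωB97X-D/def2-TZVP and 11.7 kcal/mol at ωB97M-V/def2-TZVP. The blind forecast of 21.0 kcal/mol for the barrier in free energy (low modes after Grimme, 1 M) above the complex of the two partners at ωB97M-V/def2-TZVP//B3LYP-D3(BJ)/def2-SVP in the gas phase turned out 9.3 kcal/mol too high. The step as a whole comes to a reaction energy of -20.7 kcal/mol in free energy (low modes after Grimme, 1 M) between the minima at the two ends of the path at ωB97M-V/def2-TZVP//B3LYP-D3(BJ)/def2-SVP in the gas phase.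

What does the saddle point cost each partner? Both have to deform on the way there. The electronic distortion energy of partner B at B3LYP-D3(BJ)/def2-SVP in the gas phase, 13.5 kcal/mol, is smaller than that of partner A, 20.1 kcal/mol. Against that stands an electronic interaction energy of -37.5 kcal/mol between the two distorted partners at the transition state at B3LYP-D3(BJ)/def2-SVP in the gas phase.

How do the frontier orbitals of the partners line up? The gap from the HOMO of partner A to the LUMO of partner B at B3LYP-D3(BJ)/def2-SVP, 6.0 eV, is smaller than the gap from the HOMO of partner B to the LUMO of partner A at B3LYP-D3(BJ)/def2-SVP, 8.0 eV.

Where does the charge go? The bond orders are of Wiberg's kind, in the IAO basis and the charges are IAO charges, at B3LYP-D3(BJ)/def2-SVP. Partner A has given up 0.32 e of charge at the transition state, and partner B has taken up 0.32 e of charge at the transition state. Among the atoms, B1 carries a charge of -0.35 e on B1 at the reactant end of the path and a charge of -0.15 e on B1 at the transition state. O4 carries a charge of -0.40 e on O4 at the reactant end of the path and a charge of -0.56 e on O4 at the transition state.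

How long are the two bonds to H1? The path starts with a B1-H1 distance of 1.23 Å at the reactant end of the path, and the optimised saddle point has a B1-H1 distance of 1.39 Å at the transition state. The forecast of 1.40 Å for B1-H1 turned out 0.01 Å too long, which counts as a hit. The new bond settles at an H1-C3 distance of 1.11 Å at the product end of the path, and the saddle point has an H1-C3 distance of 1.35 Å at the transition state. The forecast of 1.45 Å for H1-C3 turned out 0.10 Å too long, which counts as a hit.

And the other hydrogen? H8 stands between N8 and O4, with an H8-N8 distance of 1.12 Å and an H8-O4 distance of 1.41 Å. Along the path H8-O4 and H8-N8 change together.

How far has each bond come at the saddle point? B1-H1 stands at 49% of its change in bond order at the transition state, and H1-C3 stands at 47% of its change in bond order. H8-N8 stands at 27% of its change in bond order, and H8-O4 stands at 27% of its change in bond order. Beside these stand a bond order of 1.38 for C3-O4 and a bond order of 0.90 for B1-N8. On average the four forming and breaking bonds stand at 38% of their change in bond order. The step has a synchronicity of 0.81 at the transition state. Along the path the bonds change in one stage. The blind forecast that the transition state would be central does not hold: the transition state is early.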